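How does the step `CC(=O)[C@H:1]([O:7][C:5](C)=[O:4])[CH2:6]C(F)(F)F>>C[C:5]([OH:4])=[O:7].CC(=O)/[CH:1]=[CH:6]\C(F)(F)F` run along its path, and how high is its barrier?

C1 bears the acetyl group and the ester oxygen O7, and its neighbour C6 bears the trifluoromethyl group and the hydrogen H6. O7 is joined to C5, which carries a methyl group and the carbonyl oxygen O4. As drawn, from left to right, this step is an ester pyrolysis (syn elimination of an acid from a carboxylic or carbonic ester). As drawn, H6-O4 forms, while H6-C6 and C1-O7 break. C6-C1 rises to a double bond, O7-C5 rises to a double bond, and C5-O4 drops to a single bond. The atoms C1, C6, H6, O4, C5 and O7 make up a ring of six atoms at the transition state, and there the carbonyl of the acetyl group on C1 lies s-cis to the forming C6-C1 double bond.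

The forecaster reasoned that the leaving oxygen and the arriving oxygen belonged to one acetate group, so that no intermediate would form. The forecaster concluded that the path would run in one stage. The forecaster argued that the acetyl group on C1 would disfavour positive charge there. The forecaster reasoned that the trifluoromethyl group on C6 would make H6 more acidic. From these two effects the forecaster inferred that H6-C6 would change before C1-O7. The transition state was expected to lie midway between the two ends of the path. The forecaster expected the pull of the trifluoromethyl group on H6 to lower the barrier somewhat.

For the energies, unless something else is named, barriers are counted from the minimum at the reactant end of the path and given in electronic energy, in the gas phase, at B3LYP-D3(BJ)/def2-SVP. For the bonds, the bond orders are of Wiberg's kind, in the IAO basis.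

Start with H6, the atom passed from C6 to O4, and with C1-O7. 50% of the way along the stretch of the path in which the bonds change, the electronic energy at B3LYP-D3(BJ)/def2-SVP in the gas phase lies 51.6 kcal/mol above the minimum at the reactant end of the path; H6-O4 measures 1.30 Å (bond order 0.35), H6-C6 measures 1.31 Å (0.48), C1-O7 measures 1.93 Å (0.45).

Where does the transition state lie? The transition state is reached at 52% of the stretch of the path in which the bonds change. The blind forecast that the transition state would be central holds: the three forming and breaking bonds have made 53% of their change in bond order at the transition state, on average: by that measure (under 40% early, over 60% late) it is central; where it lies on the way, in per cent of the stretch, is another measure.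

How high is the climb to it? The calculation gives a barrier of 56.6 kcal/mol in electronic energy above the minimum at the reactant end of the path at ωB97M-V/def2-TZVP//B3LYP-D3(BJ)/def2-SVP in the gas phase. The profile of the path itself has a barrier of 51.9 kcal/mol in electronic energy above the minimum at the reactant end of the path at B3LYP-D3(BJ)/def2-SVP in the gas phase. The blind forecast of 40.0 kcal/mol for the barrier in electronic energy above the minimum at the reactant end of the path at B3LYP-D3(BJ)/def2-SVP in the gas phase proved 11.9 kcal/mol too low.

Do the bonds change together or one after the other? H6-C6 reaches half of its change at 50% of the stretch of the path in which the bonds change; C1-O7 reaches half of its change at 49% of that stretch; H6-O4 reaches half of its change at 52% of that stretch. At the transition state, C1-O7 and H6-C6 are about equally far along. The blind forecast that H6-C6 would change before C1-O7 along the path stays open: the calculation does not settle it. The forecast that the path would run in one stage holds: along the path the bonds change in one stage.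

Then H6-O4 is the bond to look at, beside C1-O7. 77% of the way along the stretch of the path in which the bonds change, the electronic energy at B3LYP-D3(BJ)/def2-SVP in the gas phase lies 38.2 kcal/mol above the minimum at the reactant end of the path; H6-O4 measures 0.99 Å (bond order 0.75), H6-C6 measures 1.78 Å (0.08), C1-O7 measures 2.11 Å (0.12).

The point at 77% of that stretch is not the path's end: its energy stands 20.0 kcal/mol above the minimum at the product end of the path. The step carries an 18.2 kcal/mol reaction energy in electronic energy between the minima at the two ends of the path at B3LYP-D3(BJ)/def2-SVP in the gas phase.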